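We start with what stands on the board: `O=[C:7]1[C@@H:3]2[C:1](C(F)(F)F)=[CH:8][C@H:9]([O:5]1)[C:4](C(F)(F)F)=[CH:10]2>>O=[C:7]=[O:5].FC(F)(F)[c:1]1[cH:3][cH:10][c:4](C(F)(F)F)[cH:9][cH:8]1`. A trifluoromethyl group sits on C1, next to C3, and a second one sits on C4, next to C9. C3 and C9 each carry one hydrogen. C3 is also bonded to the carbonyl carbon C7, C9 to the ring oxygen O5, and C7 to O5, so a two-atom bridge spans C3 and C9. Two bonds break, C3-C7 and C9-O5. What leaves is carbon dioxide, and what stays behind is a ring of six carbons with its two trifluoromethyl groups. As drawn, from left to right, this step is a retro-Diels-Alder loss of carbon dioxide from the bicyclic adduct of a 2-pyrone and an alkyne.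

What can we say of the climb and of the energy of the step from the drawing alone? The forecaster reasoned that both bonds would stretch in one pericyclic passage. It argued that the growing benzene ring should already help the saddle point. The barrier should stay under the price of cutting an isolated carbon-carbon sigma bond. The forecaster reasoned that the new ring and the linear carbon dioxide should both pay into a strongly downhill step.

Before we write any energy down, one convention: unless something else is named, an energy here is an electronic energy at ωB97M-V/def2-TZVP on geometries from B3LYP-D3(BJ)/def2-SVP in the gas phase, and a barrier is counted from the reactant at its lowest located minimum. The saddle point comes out in the calculation with a 21.1 kcal/mol barrier in electronic energy above the reactant at its lowest located minimum at ωB97M-V/def2-TZVP//B3LYP-D3(BJ)/def2-SVP in the gas phase. The blind forecast of 28.0 kcal/mol for the barrier in electronic energy above the reactant at its lowest located minimum at ωB97M-V/def2-TZVP//B3LYP-D3(BJ)/def2-SVP in the gas phase was 6.9 kcal/mol too high.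

Now we walk through the kinds of energy. Zero-point energy is the energy that a molecule's vibrations keep even in their lowest state. With that term on the board we have a 19.1 kcal/mol barrier in electronic energy with zero-point energy above the reactant at its lowest located minimum at ωB97M-V/def2-TZVP//B3LYP-D3(BJ)/def2-SVP in the gas phase. Next comes a 19.3 kcal/mol barrier in enthalpy above the reactant at its lowest located minimum at ωB97M-V/def2-TZVP//B3LYP-D3(BJ)/def2-SVP in the gas phase. Free energy then brings us to an 18.8 kcal/mol barrier in free energy (harmonic, 1 atm) above the reactant at its lowest located minimum at ωB97M-V/def2-TZVP//B3LYP-D3(BJ)/def2-SVP in the gas phase. A separate treatment of the low modes gives an 18.9 kcal/mol barrier in free energy (low modes after Grimme, 1 atm) above the reactant at its lowest located minimum at ωB97M-V/def2-TZVP//B3LYP-D3(BJ)/def2-SVP in the gas phase. The standard state is the remaining choice, and here we have an 18.8 kcal/mol barrier in free energy (harmonic, 1 M) above the reactant at its lowest located minimum at ωB97M-V/def2-TZVP//B3LYP-D3(BJ)/def2-SVP in the gas phase and an 18.9 kcal/mol barrier in free energy (low modes after Grimme, 1 M) above the reactant at its lowest located minimum at ωB97M-V/def2-TZVP//B3LYP-D3(BJ)/def2-SVP in the gas phase.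

Where does the count start? The minimum at the reactant end of the path is a starting point of its own, and from it the calculation gives a 21.0 kcal/mol barrier in electronic energy above the minimum at the reactant end of the path at ωB97M-V/def2-TZVP//B3LYP-D3(BJ)/def2-SVP in the gas phase.

Finally, where does the step lead? We find a -48.1 kcal/mol reaction energy in electronic energy between the minima at the two ends of the path at ωB97M-V/def2-TZVP//B3LYP-D3(BJ)/def2-SVP in the gas phase. We also have a -53.1 kcal/mol reaction energy in electronic energy between the minima at the two ends of the path at B3LYP-D3(BJ)/def2-SVP in the gas phase. The step shows a -45.0 kcal/mol reaction energy in electronic energy between the separate, relaxed molecules of the two sides at ωB97M-V/def2-TZVP//B3LYP-D3(BJ)/def2-SVP in the gas phase. The blind forecast of -40.0 kcal/mol for the reaction energy in electronic energy between the separate, relaxed molecules of the two sides at ωB97M-V/def2-TZVP//B3LYP-D3(BJ)/def2-SVP in the gas phase was 5.0 kcal/mol too high.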